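Start at the reactant end of the path, before any bond has started to change: `COC(=O)[C:6]#[N+:4][N-:8]C.FC(F)(F)[C:7]#[CH:5]>>COC(=O)[c:6]1[n:4][n:8](C)[c:7](C(F)(F)F)[cH:5]1`. As drawn, from left to right, this step is a 1,3-dipolar cycloaddition of a nitrile imine to an alkyne.

Take the left-hand molecule atom by atom. It offers a chain of three reacting atoms: C6, N4 and N8. C6 is triple-bonded to N4 and carries a methyl ester group, joined through the carbonyl carbon of the ester. N4 holds the formal positive charge and bears no group of its own. N8 holds the formal negative charge, is singly bonded to N4 and carries a methyl group. The two ends of the chain are therefore C6 and N8, each with one substituent.

The right-hand molecule is an alkyne with two reacting atoms, C5 and C7, triple-bonded to each other. C5 is the terminal carbon and carries a hydrogen. C7 carries a trifluoromethyl group.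

Now the account of the step. Two bonds form: C6-C5 and N8-C7. Those two pairings say which way round the alkyne goes: the ester-bearing carbon meets the hydrogen-bearing carbon, and the methyl-bearing nitrogen meets the carbon with the trifluoromethyl group. Nothing breaks outright, since every pair of atoms joined in the reactants stays joined in the product. For the old bonds, the drawing shows a change of kind. C6-N4 and C5-C7, each drawn triple at the reactant end, are ring bonds in the product, and N4-N8 is a ring bond there as well. The formal charges on N4 and N8 are gone from the drawn product.

The product is one neutral molecule with a five-membered ring of three carbons and two adjacent nitrogens. Walking round it gives C6, N4, N8, C7, C5 and back to C6. The ester group stays on C6, N4 stays bare, the methyl group stays on N8, the trifluoromethyl group stays on C7 and the hydrogen stays on C5. The methyl and trifluoromethyl groups thus stand on neighbouring ring atoms, and C5 stands between the two substituted carbons.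

At the saddle point, the reacting atoms C6, N4, N8, C7 and C5 form a ring of five atoms.

Counted from the complex of the two partners, the energies are electronic, at B3LYP-D3(BJ)/def2-SVP in the gas phase; how far a bond has come is measured by the share made of its change in Wiberg bond order from end to end of the path. 5.2 kcal/mol up to the saddle point, -113.0 kcal/mol from end to end of the path. At the saddle point C6-C5 measures 2.34 Å (bond order 0.20) and N8-C7 measures 2.46 Å (bond order 0.15). There the two forming bonds have come 13% of their way on the mean; in its class, 149 steps computed alike, the median is 15% and eight of ten lie between 13% and 17%: this step lies at the lower edge of that span, within a point of its end. Cut in two at their median reaction energy, -107.9 kcal/mol, these steps part so: the more downhill half has its saddle points at a median of 14%, the other half at 16%: 2 points apart, the more downhill half the less far along, but step by step the tie is weak (a correlation of +0.44 between reaction energy and progress; under +0.50): in this class the two halves do not part clearly; this step is of the more downhill half. The 87 classes computed alike, cut in three by their median reaction energies: in the most downhill third (-107.9 kcal/mol to -31.5 kcal/mol) the classes' saddle points lie at a median of 27%, in the middle third at 39%, in the third at the uphill end (-9.5 kcal/mol to +39.7 kcal/mol) at 51%; this step's class, at -107.9 kcal/mol, is of the first third; for related steps textbooks know this direction, the more downhill the earlier the saddle point, as the Hammond postulate. A next step of this step's class has 2 points to allow for around the class's median: eight of ten or more of its steps keep within that.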